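Read off the structures as drawn, the two reactants `N[N:4]([CH:9]=O)[CH2:3][OH:1]` and `C[C:9](=O)[N:4](N)[CH2:3][OH:1]` share one skeleton. N4 carries an amino group, a hydroxymethyl arm made of C3 and O1, and the acyl carbon C9. The step, written for the hydrogen member as `N[N:4]([CH:9]=O)[CH2:3][OH:1]>>N[N:4]=[CH2:3].O=[CH:9][OH:1]`, changes four bonds within a ring of four reacting atoms. C9-O1 forms, N4-C9 breaks, C3-O1 breaks, and C3-N4 rises to a double bond. The products are `C=NN` and a carboxylic acid, `O=[CH:9][OH:1]` or `C[C:9](=O)[OH:1]`. The one position that varies is the group on C9, hydrogen or methyl. It sits directly on an atom that takes up one bond and gives up another.

From the structures alone, the forecaster reasoned that C9 has to accept the attack of the hydroxyl oxygen in a compact four-membered arrangement. It reasoned that a methyl group would push electron density toward C9, and that the carbon would then be a less willing acceptor. The amide bond was expected to be harder to loosen in the methyl member. The forecaster argued that the methyl group would also stand in the approach of O1, whereas a formyl carbon should be exposed. The forecaster judged that the acid formed would not reverse this ordering. The hydrogen member was therefore expected to have the lower barrier, by a clear margin.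

For the energies a convention is needed: unless something else is named, an energy here is an electronic energy at B3LYP-D3/TZVP in the gas phase, and a barrier is counted from the reactant as the data set optimised it on its own. The energies are the RGD1 data set's own, at B3LYP-D3/TZVP; the set assigned each saddle point to its reaction with a trained classifier and reports no path followed from any of them at a DFT level; bond orders and charges are ours, at B3LYP-D3(BJ)/def2-SVP on the data set's geometries. The calculation gives the effect of the change directly: the barrier in electronic energy at B3LYP-D3/TZVP in the gas phase (above the reactant as the data set optimised it on its own) of the methyl member lies 2.0 kcal/mol below that of the hydrogen member. On which member lies below the other: the blind forecast that the hydrogen member would have the lower barrier does not hold: the barrier in electronic energy at B3LYP-D3/TZVP in the gas phase (above the reactant as the data set optimised it on its own) for the hydrogen member, 59.3 kcal/mol, is higher than that for the methyl member, 57.3 kcal/mol. On the size of the gap: the blind forecast of 3.0 kcal/mol for the gap by which the hydrogen member would lie below the other, both barriers taken in electronic energy at B3LYP-D3/TZVP in the gas phase (above the reactant as the data set optimised it on its own), came out 5.0 kcal/mol too large.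

The two saddle points can now be set side by side. Where shares of change are quoted, by bond order is meant the Wiberg bond order in the IAO basis, at B3LYP-D3(BJ)/def2-SVP on the data set's geometries. The varied group stands on C9. The bond to ask about next is the breaking N4-C9. In length, the calculation gives that N4-C9 at the transition state of the hydrogen member, 1.64 Å, is shorter than that bond at the transition state of the methyl member, 1.73 Å. In bond order, the share of its change in bond order that N4-C9 has made at the transition state of the methyl member, 50%, is larger than that at the transition state of the hydrogen member, 43%. The forming bond at the same carbon comes next. Within the hydrogen member's own saddle point, at the transition state of the hydrogen member, C9-O1 and N4-C9 are about equally far along; likewise N4-C9 and C9-O1 are about equally far along at the transition state of the methyl member. For the remaining breaking bond the calculation finds a C3-O1 distance of 2.01 Å at the transition state of the hydrogen member and a C3-O1 distance of 1.98 Å at the transition state of the methyl member. Beyond these, the two members are about the same in the C9-O1 distance, the share of its change in bond order that C9-O1 has made and the share of its change in bond order that C3-O1 has made, all at the transition state, and the transition state is central in both members. For the two product sides, the calculation gives that the reaction energy in electronic energy at B3LYP-D3/TZVP in the gas phase (between the molecules of the two sides, each as the data set optimised it on its own) for the methyl member, 15.2 kcal/mol, is lower than that for the hydrogen member, 17.0 kcal/mol.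

And the bond lengths at the transition state?

In this pair the lower barrier in electronic energy at B3LYP-D3/TZVP in the gas phase goes with the longer N4-C9 distance at the transition state.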